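`Cc1ccc([C:5]2=[CH:9][CH:6]=[CH:3][C@@:8]2(C)[CH:1]=O)cc1`

The bonds at stake are C1-C3, to be made, and C1-C8, to be broken, in the reaction `Cc1ccc([C:5]2=[CH:9][CH:6]=[CH:3][C@@:8]2(C)[CH:1]=O)cc1>>Cc1ccc([C:5]2=[C:8](C)[C@H:3]([CH:1]=O)[CH:6]=[CH:9]2)cc1`. The step drawn here, read from left to right, is a [1,5]-sigmatropic shift of an acyl group around a cyclopentadiene ring. The reactant is a cyclopentadiene whose five ring carbons run C5, C9, C6, C3, C8 and back to C5. As drawn, its two ring double bonds are C9-C5 and C3-C6. C8 is the saturated ring carbon, and besides its ring neighbours C3 and C5 it carries a methyl group and the formyl group, whose carbon is C1. C5 bears a para-tolyl group, while C9, C6 and C3 each bear one hydrogen. C8 is drawn as a stereocentre with a defined configuration. C3 and C8 are neighbours in the ring, so the formyl group passes from one ring carbon to the next. C1 keeps its hydrogen and its oxygen, and changes its partner in the ring: C1-C8 breaks and C1-C3 forms. In the same step C8-C5 rises to a double bond and C6-C9 rises to a double bond, and C3-C6 drops to a single bond and C9-C5 drops to a single bond. The product is again a cyclopentadiene. Its saturated ring carbon is now C3, a stereocentre bearing the formyl group and one hydrogen, and C8 is now a doubly bonded ring carbon bearing the methyl group. Counted from the reactant at its lowest located minimum: electronic energies, gas phase, geometries from B3LYP-D3(BJ)/def2-SVP throughout. Between B3LYP-D3(BJ)/def2-SVP and ωB97M-V/def2-TZVP this step's barrier moves by +0.2 kcal/mol: from 15.3 kcal/mol to 15.5 kcal/mol. Among the 60 steps of its class computed alike the median move is +2.2 kcal/mol; between 0.0 kcal/mol and +3.2 kcal/mol lie eight of ten: this step lies inside that span. In eight of ten or more of these steps the class's median, added to the barrier at B3LYP-D3(BJ)/def2-SVP, gave the barrier at ωB97M-V/def2-TZVP to within 2.2 kcal/mol: on a next step of the class computed alike allow for that much. On this step itself 15.3 kcal/mol with the median added gives 17.5 kcal/mol, 2.0 kcal/mol from the 15.5 kcal/mol at ωB97M-V/def2-TZVP: within that allowance.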